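Six atoms make up the ring in which the bonds change, four of them from `CO[c:8]1o[cH:2][cH:7][cH:9]1` and two from `Brc1ccc(C[CH:5]=[O:1])cc1`. From the furan come C2, C7, C9 and C8, with the methoxy group on C8. From the aldehyde come the carbonyl carbon C5, which carries the bromobenzyl group, and its oxygen O1.

As a synthetic chemist I look at this pair and see a fork, with two ways to lay the aldehyde across the furan. The meta paths, drawn in `CO[c:8]1o[cH:2][cH:7][cH:9]1.Brc1ccc(C[CH:5]=[O:1])cc1>>CO[C@@:8]12O[C@@H:2]([CH:7]=[CH:9]1)[C@@H:5](Cc1ccc(Br)cc1)[O:1]2`, make C2-C5 and C8-O1. The ortho paths, drawn in `CO[c:8]1o[cH:2][cH:7][cH:9]1.Brc1ccc(C[CH:5]=[O:1])cc1>>CO[C@:8]12O[C@H:2]([CH:7]=[CH:9]1)[O:1][C@@H:5]2Cc1ccc(Br)cc1`, make C8-C5 and C2-O1. Each orientation also comes under two names, endo and exo, with the same new bonds. The exo partners end at `CO[C@@]12C=C[C@@H](O1)[C@@H](Cc1ccc(Br)cc1)O2` for meta and `CO[C@]12C=C[C@H](O[C@H]1Cc1ccc(Br)cc1)O2` for ortho.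

The drawings already tell the two orientations apart. In a meta product C8 ends up holding three oxygens: the methoxy oxygen, the old ring oxygen and O1. In an ortho product C8 holds two oxygens and C5, and C2 holds the old ring oxygen and O1. On every path the old ring oxygen stays as a bridge between C2 and C8. On every path C7-C9 rises to a double bond, while C2-C7, C9-C8 and C5-O1 drop to single bonds.

By bond order is meant the Wiberg bond order in the IAO basis, at B3LYP-D3(BJ)/def2-SVP. That leaves three questions for me. How far has each new bond come at each transition state? How high is each barrier? And does anything in the products go along with those barriers?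

Take the endo meta path. The optimised structure has C2-C5 at 1.78 Å and C8-O1 at 2.19 Å at the transition state of the endo meta path. There, C2-C5 stands at 70% of its change in bond order, and C8-O1 stands at 26% of its change in bond order.

The exo ortho path makes the other pair of bonds. Its saddle point shows C8-C5 at 1.88 Å and C2-O1 at 2.06 Å at the transition state of the exo ortho path. There, C8-C5 stands at 61% of its change in bond order, and C2-O1 stands at 37% of its change in bond order.

The endo ortho path makes that same pair. Its computed structure has C8-C5 at 1.95 Å and C2-O1 at 1.97 Å at the transition state of the endo ortho path. There, C8-C5 stands at 58% of its change in bond order, and C2-O1 stands at 42% of its change in bond order.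

The exo meta path goes back to the pair of the endo meta path. Here the calculation has C2-C5 at 1.79 Å and C8-O1 at 2.19 Å at the transition state of the exo meta path. There, C2-C5 stands at 69% of its change in bond order, and C8-O1 stands at 27% of its change in bond order.

Now for the energies. What follows is electronic energy at ωB97M-V/def2-TZVP on geometries from B3LYP-D3(BJ)/def2-SVP in the gas phase, with each barrier counted from the separated molecules, wherever nothing else is named. Across the fork, in rising order of the barrier in electronic energy above the separated molecules at ωB97M-V/def2-TZVP//B3LYP-D3(BJ)/def2-SVP in the gas phase: the endo meta path, 12.5 kcal/mol, and the exo meta path, 13.2 kcal/mol, about the same; the exo ortho path, 23.0 kcal/mol, and the endo ortho path, 23.4 kcal/mol, about the same. For the two meta paths, the barrier in electronic energy above the separated molecules at ωB97M-V/def2-TZVP//B3LYP-D3(BJ)/def2-SVP in the gas phase of the endo meta path and that of the exo meta path lie 0.7 kcal/mol apart, which counts as about the same. The endo meta path and the exo meta path lie too close to name a winner. Now the meta path against each ortho path: the barrier in electronic energy above the separated molecules at ωB97M-V/def2-TZVP//B3LYP-D3(BJ)/def2-SVP in the gas phase of the endo meta path lies 10.5 kcal/mol below that of the exo ortho path. Likewise, the barrier in electronic energy above the separated molecules at ωB97M-V/def2-TZVP//B3LYP-D3(BJ)/def2-SVP in the gas phase of the endo meta path lies 10.9 kcal/mol below that of the endo ortho path. The fork spans a range of 10.9 kcal/mol between the lowest and the highest value of the barrier in electronic energy above the separated molecules at ωB97M-V/def2-TZVP//B3LYP-D3(BJ)/def2-SVP in the gas phase in the series.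

Which new bond has come further on each path? C2-C5 is further along than C8-O1 at the transition state of the endo meta path. At the transition state of the exo meta path, C2-C5 is further along than C8-O1. The exo ortho path puts the question to its own pair of bonds. At the transition state of the exo ortho path, C2-O1 is less advanced than C8-C5. And where does each transition state sit along its path? The transition state is central in all four paths.

Next comes a second set of barriers, from the method behind the geometries. The endo meta path has a barrier of 9.2 kcal/mol in electronic energy above the separated molecules at B3LYP-D3(BJ)/def2-SVP in the gas phase on the endo meta path. The exo ortho path has a barrier of 19.9 kcal/mol in electronic energy above the separated molecules at B3LYP-D3(BJ)/def2-SVP in the gas phase on the exo ortho path. The endo ortho path has a barrier of 20.7 kcal/mol in electronic energy above the separated molecules at B3LYP-D3(BJ)/def2-SVP in the gas phase on the endo ortho path. The exo meta path has a barrier of 10.3 kcal/mol in electronic energy above the separated molecules at B3LYP-D3(BJ)/def2-SVP in the gas phase on the exo meta path.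

Now the products. Across the four paths, in rising order of the reaction energy in electronic energy between the separate, relaxed molecules of the two sides at ωB97M-V/def2-TZVP//B3LYP-D3(BJ)/def2-SVP in the gas phase: the exo meta path, -8.3 kcal/mol, and the endo meta path, -7.6 kcal/mol, about the same; the exo ortho path, -3.5 kcal/mol; the endo ortho path, -2.4 kcal/mol. Does the reaction energy go along with the barrier here?

Among the four paths, in every pair that differs in both, the lower barrier in electronic energy above the separated molecules at ωB97M-V/def2-TZVP//B3LYP-D3(BJ)/def2-SVP in the gas phase goes with the lower reaction energy between the separate, relaxed molecules of the two sides.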